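`C[C:9](/[CH:8]=[N:3]/c1ccc(-c2ncco2)cc1)=[N+:7]=[N-:2]`

Which bonds have to be made and broken, and does N3-N2 stand among them? Read the reaction with its labels on the reacting atoms: `C[C:9](/[CH:8]=[N:3]/c1ccc(-c2ncco2)cc1)=[N+:7]=[N-:2]>>C[c:9]1[cH:8][n:3](-c2ccc(-c3ncco3)cc2)[n:2][n:7]1`. As drawn, from left to right, this step is a ring closure of an alpha-diazoimine to a 1,2,3-triazole.

What do you have on the left? C9 carries a methyl group and is bonded to C8 and to N7. N7 and N2 are the two nitrogens of the diazo group, with the formal plus charge on N7 and the formal minus charge on N2, the terminal atom of that group. C8 bears one hydrogen and is double-bonded to N3, the imine nitrogen. N3 carries a benzene ring, and at the para position of that ring sits an oxazole ring, attached through the carbon between its oxygen and its nitrogen.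

What is made? N3-N2 forms, and that new bond closes a five-membered ring of C9, C8, N3, N2 and N7. What is broken? No bond breaks as drawn. Now look at the bonds around the imine carbon. N3-C8 drops to a single bond, and C8-C9 rises to a double bond; one bond further on, C9-N7 drops to a single bond. And the right-hand structure? It carries no formal charge, and N3 now has three neighbours: C8, N2 and a carbon of the benzene ring.

Nothing was optimised in a solvent model: the gas-phase geometries are kept, and the energy in such a model is computed on them as they are; every barrier here is an electronic energy at B3LYP-D3(BJ)/def2-SVP; every barrier is taken from the minimum at the reactant end of the path. This step's barrier is 6.7 kcal/mol in the gas phase and 7.5 kcal/mol in a conductor-like polarizable continuum model of acetonitrile, a shift of +0.8 kcal/mol with the change of medium. Looking at all 39 counted steps of this class, the shift of the barrier has +0.8 kcal/mol as its median and +0.7 kcal/mol to +1.0 kcal/mol as the span of eight in ten; this step belongs to those counted and lies within that span. With a further step of the class in view, the class's rule gives that step's barrier in the conductor-like model of acetonitrile as the one in the gas phase plus 0.8 kcal/mol; the margin that goes with the estimate is 0.2 kcal/mol, the farthest that the span runs from its median; the margin is on the shift alone, not on how true the continuum model is. Put to this step, the rule gives 6.7 kcal/mol plus 0.8 kcal/mol, or 7.5 kcal/mol: to the tenth the barrier computed in the conductor-like model of acetonitrile; had nothing been added, 0.8 kcal/mol would lie between the two.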